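`CC[C:5](=O)[O:4]/[C:1](C)=[N:7]/c1cccnc1`

N7-C5 is the bond to be made and O4-C5 the bond to be broken in `CC[C:5](=O)[O:4]/[C:1](C)=[N:7]/c1cccnc1>>CC[C:5](=O)[N:7](c1cccnc1)[C:1](C)=[O:4]`.

As drawn, from left to right, this step is a Mumm rearrangement.

What stands at the reacting atoms of the reactant? O4 links two carbons. C5 is a carbonyl carbon that bears an ethyl group and its own doubly bonded oxygen. C1 bears a methyl group and is doubly bonded to N7.

What does N7 carry? It has a pyridine ring as its substituent, attached through a ring carbon next but one to the ring nitrogen. In the reactant, N7 has no bond to C5, and the two atoms are linked only through C1 and O4.

What happens to the two bonds at C1? C1-O4 rises to a double bond, and C1-N7 drops to a single bond.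

What is new in the product? N7 bears three carbons: C1, C5 and the ring carbon. C1 is an acetyl carbon with O4 as its carbonyl oxygen, and C5 is a propanoyl carbon attached to N7.

Both barriers start from the reactant at its lowest located minimum; B3LYP-D3(BJ)/def2-SVP, gas phase, is the level of geometries, harmonic frequencies and energies alike; in this class one molecule passes through the saddle point.

The zero-point energy is the vibrational energy left at absolute zero; the saddle point's share less the starting point's is added to the electronic barrier.

The correction of -0.5 kcal/mol carries this step's electronic barrier, 17.3 kcal/mol, to the barrier with zero-point energy, 16.8 kcal/mol.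

Four in five corrections among 155 counted steps of this class fall between -1.1 kcal/mol and -0.6 kcal/mol; the median is -0.8 kcal/mol; the step told here lies over that range.

The electronic barrier of a further step, lowered by 0.8 kcal/mol, estimates the barrier with zero-point energy; the margin, 0.3 kcal/mol, was enough for at least four in five counted steps.

17.3 kcal/mol less 0.8 kcal/mol leaves 16.5 kcal/mol; computed: 16.8 kcal/mol; the gap, 0.3 kcal/mol, lies inside the margin; the margin is the longer of that range's two sides from the median, so a step beyond the end nearer the median can still lie inside it.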